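The forecaster's first thought on seeing `c1ccc([CH:1]=[N+:5]=[N-:2])cc1.N#CC[C:9]#[CH:8]>>N#CC[C:9]1=[CH:8][C@H:1](c2ccccc2)[N:5]=[N:2]1` was that the carbon end of the diazo group should be the nucleophilic end of the pair. The step drawn here, read from left to right, is a 1,3-dipolar cycloaddition of a diazo compound to an alkyne. Partner A is `[N-:2]=[N+:5]=[CH:1]c1ccccc1`, which bears C1, N2 and N5, and partner B is `[CH:8]#[C:9]CC#N`, which bears C8 and C9.

Before anything is estimated, what can be read off the drawing? C1 carries a phenyl group and one hydrogen. It is joined to N5, which is joined to N2. C8 is the terminal carbon of the triple bond, and C9 is its inner carbon, which carries the cyanomethyl group. Two bonds form, C1-C8 and N2-C9, and a ring of five atoms closes: C1, C8, C9, N2 and N5. C8-C9 is drawn triple on the left and double on the right, and C1-N5 drops to a single bond.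

What would a reader of the structures alone make of the barrier? The forecaster reasoned that the phenyl group on C1 should stabilise the dipole by conjugation and should make its carbon end somewhat less reactive. It thought that this would raise the barrier slightly. The forecaster assumed that the cyanomethyl group would act only inductively. It expected the help from that group to be weaker than the help from a directly attached cyano group. The forecaster reasoned that an alkyne should be somewhat less reactive than an alkene toward a diazo compound. From these points the forecaster inferred one figure for the barrier above the complex of the two partners.

And what should the transition state look like? The forecaster expected the nucleophilic carbon end to lead. It expected the new carbon-carbon bond to be shorter than the new nitrogen-carbon bond, and it guessed one figure for each. It also expected a strongly exothermic step. The forecaster concluded from this and from the forming bonds it had pictured that the transition state would be early.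

Does one saddle point carry the pair from the complex to the ring? The path runs in one stage, and its transition state has a single imaginary frequency of 453i cm-1. C1-C8 makes up 60% of the stretching of the two forming bonds in the imaginary mode, and N2-C9 makes up 40% of the stretching of the two forming bonds in the imaginary mode.

Where do the two forming bonds stand at that point? The optimised structure has C1-C8 at 2.23 Å at the transition state. The forecast of 2.20 Å for C1-C8 turned out 0.03 Å too short, which counts as a hit. The second bond is the one to test next, and the same structure has N2-C9 at 2.31 Å. The forecast of 2.50 Å for N2-C9 turned out 0.19 Å too long. For scale, the path ends with C1-C8 at 1.50 Å at the product end of the path and N2-C9 at 1.44 Å.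

A length alone leaves open how much bonding is present, so a second measure is needed. By bond order is meant the Wiberg bond order in the IAO basis, by charge the IAO charge, at B3LYP-D3(BJ)/def2-SVP. At the transition state the forming bonds show C1-C8 with a bond order of 0.30 at the transition state and N2-C9 with a bond order of 0.24. The bonds within the two partners stand at C1-N5 with a bond order of 1.27, C8-C9 with a bond order of 2.57 and N2-N5 with a bond order of 2.28. What does that amount to as progress along the path? C1-C8 has covered 29% of the way to its product bond order, and N2-C9 has covered 23% of the way to its product bond order. On average the two forming bonds stand at 26% of their change in bond order, and the blind forecast that the transition state would be early holds: the transition state is early.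

Does charge pass between the partners by this point? Partner A has given up 0.11 e of charge at the transition state, and partner B has taken up 0.11 e of charge at the transition state. Which orbital pair is the closer one? The gap from the HOMO of partner A to the LUMO of partner B at B3LYP-D3(BJ)/def2-SVP, 5.6 eV, is smaller than the gap from the HOMO of partner B to the LUMO of partner A at B3LYP-D3(BJ)/def2-SVP, 6.4 eV.

The remaining question is what all this costs. Unless the sentence names something else, read every energy as electronic energy at ωB97M-V/def2-TZVP on geometries from B3LYP-D3(BJ)/def2-SVP in the gas phase and every barrier as measured from the complex of the two partners. The far end of the path stands at a reaction energy of -52.3 kcal/mol at ωB97M-V/def2-TZVP//B3LYP-D3(BJ)/def2-SVP in the gas phase, in electronic energy, between the minima at the two ends of the path. The climb has two sides, the distortion of each partner and the interaction between them. The 16.8 kcal/mol of electronic energy to distort partner A, the 8.6 kcal/mol of electronic energy to distort partner B and the electronic interaction energy of -14.6 kcal/mol between them add up to the barrier of 10.8 kcal/mol in electronic energy above the separated molecules at B3LYP-D3(BJ)/def2-SVP in the gas phase. How high is the step from the complex itself? The calculation arrives at an 18.3 kcal/mol barrier at ωB97M-V/def2-TZVP//B3LYP-D3(BJ)/def2-SVP in the gas phase, in electronic energy, above the complex of the two partners. The blind forecast of 16.0 kcal/mol for the barrier in electronic energy above the complex of the two partners at ωB97M-V/def2-TZVP//B3LYP-D3(BJ)/def2-SVP in the gas phase turned out 2.3 kcal/mol too low.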